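Let us begin with what the forecaster could see, and what it could not. It was handed the drawing of the step, `C[C:2](=N)[CH3:7].N[CH:4]=[O:5]>>[H]/N=[C:2](/C)[O:5][CH:4](N)[CH3:7]`, along with the list of bonds that change. It saw no energy, no distance and no bond order. Put yourself in its seat for a moment, because you have the same drawing in front of you.

Partner A is `C[C:2]([CH3:7])=N`, which bears C2 and C7, and partner B is `N[CH:4]=[O:5]`, which bears C4 and O5. What has to happen to these two molecules? Look at C2: it bears a methyl group, the nitrogen of its double bond, and C7. Look at C4: it bears a hydrogen, an amino group and O5. In this step C7-C2 breaks, C7-C4 forms, C2-O5 forms, and C4-O5 drops to a single bond. So C7 moves across from one carbon to the other, and the oxygen ends up joined to both C2 and C4. The reacting atoms C2, O5, C4 and C7 form a ring of four atoms at the transition state.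

What did the forecaster make of that ring? It reasoned that the methyl carbon would have no lone pair or pi system to stabilize a bridged position. The forecaster argued that the carbon-carbon bond being broken would be strong and that the ring geometry would force poor overlap. It concluded that this methyl shift would be a costly one. It guessed a single figure for the barrier above the complex of the two partners.

And the geometry? The forecaster reasoned that a lone pair on O5 could reach C2 while the methyl had yet to move. It expected a short C2-O5 distance at the transition state, with the migrating methyl roughly midway between its two carbons. The forecaster judged that the transition state would sit in the middle of the path, neither clearly early nor clearly late.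

Now let us turn to the calculation, and fix the footing for the energies: what follows is electronic energy at ωB97M-V/def2-TZVP on geometries from B3LYP-D3(BJ)/def2-SVP in the gas phase wherever nothing else is named, with each barrier counted from the complex of the two partners. How high is the climb? The calculation gives a barrier in electronic energy above the complex of the two partners at ωB97M-V/def2-TZVP//B3LYP-D3(BJ)/def2-SVP in the gas phase that comes to 98.9 kcal/mol. The blind forecast of 65.0 kcal/mol for the barrier in electronic energy above the complex of the two partners at ωB97M-V/def2-TZVP//B3LYP-D3(BJ)/def2-SVP in the gas phase came out 33.9 kcal/mol too low. For the step as a whole, you can set beside that a reaction energy of 12.7 kcal/mol in electronic energy between the minima at the two ends of the path at ωB97M-V/def2-TZVP//B3LYP-D3(BJ)/def2-SVP in the gas phase.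

Which frontier pairing of the two partners has the narrower gap? The gap from the HOMO of partner A to the LUMO of partner B at B3LYP-D3(BJ)/def2-SVP, 7.6 eV, is larger than the gap from the HOMO of partner B to the LUMO of partner A at B3LYP-D3(BJ)/def2-SVP, 7.2 eV.

Let us go to the saddle point itself, one bond at a time. The optimised structure has a C7-C4 distance of 1.53 Å at the product end of the path and a C7-C4 distance of 2.29 Å at the transition state. The forecast of 2.10 Å for C7-C4 came out 0.19 Å too short. Take the new bond to oxygen in the same way: the path shows a C2-O5 distance of 1.36 Å at the product end of the path and a C2-O5 distance of 1.69 Å at the transition state. The forecast of 1.60 Å for C2-O5 came out 0.09 Å too short, which counts as a hit. The bond that breaks has its own pair of values, a C7-C2 distance of 1.51 Å at the reactant end of the path and a C7-C2 distance of 2.08 Å at the transition state.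

Where does the charge go on the way up? One word on terms: bond orders are Wiberg bond orders in the IAO basis and charges are IAO charges, at B3LYP-D3(BJ)/def2-SVP. In the calculation, partner A has taken up 0.16 e of charge at the transition state. Look at the migrating atom, which carries a charge of -0.42 e on C7 at the reactant end of the path and a charge of -0.61 e on C7 at the transition state.

How far has each bond come at the saddle point? You can read a C7-C4 bond order of 0.24, a C2-O5 bond order of 0.52 and a C7-C2 bond order of 0.42. The fourth bond of the ring shows a C4-O5 bond order of 1.25. C7-C4 has covered 24% of the way to its product bond order, and C2-O5 has covered 50% of the way to its product bond order. C7-C2 has covered 59% of the way to its product bond order. At the transition state, C7-C4 is less advanced than C7-C2. The path runs in one stage, and the three forming and breaking bonds have made 44% of their change in bond order on average at the transition state. The blind forecast that the transition state would be central holds: this is a central transition state.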